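Which bonds change in this step, and what barrier does it have?

Read the groups at the reacting atoms straight off the reaction as drawn: `COC/[N:6]=[C:2](C)/[CH:4]=[C:9](/C)[O:5][C:7](C)=O>>COC[N:6](/[C:2](C)=[CH:4]\[C:9](C)=[O:5])[C:7](C)=O`. The step drawn here, read from left to right, is a 1,5-shift of an acyl group from oxygen to nitrogen.

The reactant is an open chain and holds no ring. N6 carries a methoxymethyl group and is double-bonded to C2. C2 bears a methyl group and a single bond to C4. C4 carries one hydrogen and is double-bonded to C9. C9 bears a methyl group and a single bond to O5. O5 carries the acetyl group, whose carbon, C7, holds a methyl group and a carbonyl oxygen of its own. No atom has a formal charge on either side of the arrow. The five atoms N6, C2, C4, C9 and O5 make a chain with nitrogen at one end and oxygen at the other, and C7 stands on the oxygen end.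

Now the changes. One bond forms and one breaks, both at C7: O5-C7 breaks and N6-C7 forms. In the same step the four bonds of the chain change their orders. N6-C2 drops to a single bond and C2-C4 rises to a double bond. C4-C9 drops to a single bond and C9-O5 rises to a double bond. The carbonyl oxygen on C7 stays double-bonded to it, and the methyl groups on C2 and C9, the hydrogen on C4 and the methoxymethyl group stay in place. The product, `COC[N:6]([C:7](C)=O)/[C:2](C)=[CH:4]\[C:9](C)=[O:5]`, is again an open chain: N6 now bears the acetyl group as well as the methoxymethyl group, and O5 is a carbonyl oxygen on C9.

The geometries come from B3LYP-D3(BJ)/def2-SVP; the barriers, electronic energies in the gas phase, count from the reactant at its lowest located minimum. From B3LYP-D3(BJ)/def2-SVP to ωB97M-V/def2-TZVP this step's barrier goes from 4.6 kcal/mol to 7.0 kcal/mol: by +2.4 kcal/mol. Its class, 64 steps computed alike, has a median of +2.3 kcal/mol for that change, with eight of ten from +1.1 kcal/mol to +3.1 kcal/mol: this step lies inside that span. For a next step of this class computed alike: add the class's median to the barrier at B3LYP-D3(BJ)/def2-SVP and allow for 1.2 kcal/mol: so near the sum came to the barrier at ωB97M-V/def2-TZVP in eight of ten or more of these steps. For this step too the sum came within the allowance: 6.9 kcal/mol, 0.1 kcal/mol from its barrier at ωB97M-V/def2-TZVP.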